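How does this open chain turn into a ring, and how high is the climb on the way?

Good question, and the drawings alone already tell us a lot, so let's take it slowly. We start at the reactant end of the path, with `FC(F)(F)[C:9](=[O:3])[N-:8][N+:5]#[C:7]c1ccccc1`. Read it from the left. A trifluoromethyl group stands on C9, and C9 carries a double bond to O3 and a single bond to N8. N8 bears the formal negative charge and N5 the formal positive charge. N5 is joined by a triple bond to C7, and C7 carries the phenyl ring. So the atoms O3, C9, N8, N5 and C7 form a chain, and O3 and C7 are its two ends, with no bond between them.

Now look at the other side of the arrow: `FC(F)(F)[c:9]1[o:3][c:7](-c2ccccc2)[n:5][n:8]1`. Its ring has five members. The phenyl ring stands on C7 and the trifluoromethyl group on C9, as in the reactant, and N8 and N5 are neighbours in the ring. Both formal charges are gone from the drawing.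

As drawn, from left to right, this step is a ring closure of an N-acyl nitrile imine to a 1,3,4-oxadiazole.

Compare the two drawings atom by atom. One new bond appears: C7-O3 forms, and that closes the ring. Bonds that are already there change as well. C9-O3 drops to a single bond, and N8-C9 rises to a double bond. C7-N5 is drawn triple in the reactant and double in the ring.

To follow this along the path we need two conventions. Throughout, energies are given in electronic energy at B3LYP-D3(BJ)/def2-SVP in the gas phase, unless something else is named, and a barrier is counted from the minimum at the reactant end of the path. Also, bond orders are Wiberg bond orders in the IAO basis. The path runs in one stage.

The bond to watch is C7-O3. At 26% of the stretch of the path in which the bonds change the electronic energy at B3LYP-D3(BJ)/def2-SVP in the gas phase is 7.5 kcal/mol above the minimum at the reactant end of the path, with C7-O3 at 2.34 Å (bond order 0.19).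

Where does the transition state lie? The transition state comes at 31% of the stretch of the path in which the bonds change. Judged by how far the bond changes have come, the transition state is early.

And how high is it? The calculation finds a 7.6 kcal/mol barrier in electronic energy above the minimum at the reactant end of the path at B3LYP-D3(BJ)/def2-SVP in the gas phase. Right beside it stands a 5.9 kcal/mol barrier in electronic energy above the minimum at the reactant end of the path at ωB97M-V/def2-TZVP//B3LYP-D3(BJ)/def2-SVP in the gas phase.

What does C7-O3 look like on the other side of the transition state? At 50% of the stretch of the path in which the bonds change the electronic energy at B3LYP-D3(BJ)/def2-SVP in the gas phase is 6.3 kcal/mol above the minimum at the reactant end of the path, with C7-O3 at 2.08 Å (bond order 0.38). The point at 50% of that stretch is not the path's end: its energy stands 34.8 kcal/mol above the minimum at the product end of the path. For the step as drawn, the calculation gives a -28.5 kcal/mol reaction energy in electronic energy between the minima at the two ends of the path at B3LYP-D3(BJ)/def2-SVP in the gas phase. B3LYP-D3(BJ)/def2-SVP puts this step's reaction energy too high: on the same geometries ωB97M-V/def2-TZVP gives -37.1 kcal/mol.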